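In the ester `COC[C@H:7](C)[CH2:1][O:2][C:6](C)=[O:8]`, the acetyl group sits on O2, O2 sits on the methylene carbon C1, and the neighbouring carbon C7 carries H7, a methyl group and a methoxymethyl group. The step as drawn is `COC[C@H:7](C)[CH2:1][O:2][C:6](C)=[O:8]>>COC[C:7](C)=[CH2:1].C[C:6](=[O:2])[OH:8]`. The step drawn here, read from left to right, is an ester pyrolysis (syn elimination of an acid from a carboxylic or carbonic ester). The product side holds two molecules: the alkene `COC[C:7](C)=[CH2:1]`, a methyl ether with a terminal methylene at C1, and acetic acid `C[C:6](=[O:2])[OH:8]`. Two single bonds of the ester are gone: H7-C7 breaks and C1-O2 breaks. One bond to hydrogen is new: H7-O8 forms, and H7, bound to carbon in the ester, is bound to oxygen in the acid. C7-C1 rises to a double bond, and this is the carbon-carbon double bond of the alkene. O2-C6 rises to a double bond. C6-O8 drops to a single bond. O2, the singly bonded ester oxygen, is the carbonyl oxygen of the acid, and O8, the carbonyl oxygen of the ester, is its hydroxyl oxygen. At the transition state the reacting atoms H7, C7, C1, O2, C6 and O8 form a ring of six atoms. C7 is a stereocentre in the ester, with four different substituents; in the alkene it is a doubly bonded carbon and no stereocentre. Throughout this class one molecule becomes two; everything here is at B3LYP-D3(BJ)/def2-SVP in the gas phase, the geometries and harmonic frequencies too; both reaction energies are taken between the separate, relaxed molecules of the two sides, the reactant side's energy being taken off the product side's. This step's reaction energy: 19.9 kcal/mol in electronic energy, 16.6 kcal/mol with zero-point energy; the correction is -3.3 kcal/mol. Splitting one molecule into two turns some vibrations into free motion; each vibration holds zero-point energy even at absolute zero, and the product side carries less of that energy. For the 8,144 computed steps of whatever class in which one molecule becomes two, the largest with 24 non-hydrogen atoms, the corrections centre on a median of -3.8 kcal/mol, with four in five between -5.0 kcal/mol and -2.4 kcal/mol; where no class is known, take 3.8 kcal/mol off the electronic reaction energy and keep a margin of 1.4 kcal/mol. In this one class 226 steps are counted: median correction -3.0 kcal/mol, four fifths of them between -3.5 kcal/mol and -2.4 kcal/mol; this step lies inside that range. The finer rule puts the reaction energy with zero-point energy of a further step of the class at its electronic reaction energy less 3.0 kcal/mol, margin 0.6 kcal/mol, that range's farthest reach from its median; the two margins come from how far the corrections scatter; the error of the level itself is in neither. The coarser rule, worked on this step, gives 16.1 kcal/mol where the calculation has 16.6 kcal/mol: 0.5 kcal/mol apart, inside the coarser rule's margin of 1.4 kcal/mol. By the class's rule the estimate is 19.9 kcal/mol less 3.0 kcal/mol, or 16.9 kcal/mol: a gap of 0.3 kcal/mol to the computed 16.6 kcal/mol, inside that rule's margin of 0.6 kcal/mol; the nearer estimate is the class's.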